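What can be read off the drawing before any number is asked for? The reactant `C/[N:1]=[C:2](C)\[C:9](N)=[CH:3]\O` is an open chain of four reacting atoms, N1, C2, C9 and C3. N1 carries a methyl group, C2 carries another methyl group, C9 bears an amino group, and C3 bears a hydroxy group and one hydrogen. In the product `C[N:1]1[C:2](C)=[C:9](N)[CH:3]1O` the same four atoms make up a ring of four. The two ends of the chain are joined: C3-N1 forms. C2-N1 drops to a single bond, C9-C3 drops to a single bond, and C9-C2 rises to a double bond.

What would one expect from that alone? The forecaster reasoned that only one new bond is made while the double bonds shift inward, so it expected no intermediate and a path in one stage. The forecaster argued that a small ring costs energy and that the conjugation of the open chain would be given up, so the product should gain nothing worth the name over the reactant. It reasoned that such a step should have a late transition state. The forecaster thought the amino and hydroxy groups would push electrons toward the imine end (mistakenly for the amino group, which pushes them toward C3), and it expected this polarity to take something off the otherwise costly closure.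

Two conventions have to be fixed, and then the path can be questioned. On the energies, what follows is electronic energy at B3LYP-D3(BJ)/def2-SVP in the gas phase wherever nothing else is named, with each barrier counted from the minimum at the reactant end of the path. On the bonds, bond orders are Wiberg bond orders in the IAO basis.

Where do the two chain ends stand partway up the climb, and what has been paid by then? According to the calculation, 24% into the stretch of the path in which the bonds change, the electronic energy at B3LYP-D3(BJ)/def2-SVP in the gas phase stands at 32.4 kcal/mol above the minimum at the reactant end of the path; C3-N1 is 2.45 Å long (bond order 0.17).

The next thing to know is where the top lies. The calculation finds that the transition state comes at 55% of the stretch of the path in which the bonds change. For the new bond itself, C3-N1 is half changed at 54% of that stretch. On the position: the blind forecast that the transition state would be late does not hold: judged by how far the bond changes have come, the transition state is central.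

How high is that top? The calculation gives a barrier of 44.5 kcal/mol in electronic energy above the minimum at the reactant end of the path at B3LYP-D3(BJ)/def2-SVP in the gas phase. A second level on the same geometry gives a barrier of 46.0 kcal/mol in electronic energy above the minimum at the reactant end of the path at ωB97M-V/def2-TZVP//B3LYP-D3(BJ)/def2-SVP in the gas phase. On the height: the blind forecast of 38.0 kcal/mol for the barrier in electronic energy above the minimum at the reactant end of the path at B3LYP-D3(BJ)/def2-SVP in the gas phase came out 6.5 kcal/mol too low.

What remains to be looked at is the far side of the path, where the ring should be closed. There the calculation shows that 99% into the stretch of the path in which the bonds change, the electronic energy at B3LYP-D3(BJ)/def2-SVP in the gas phase stands at 26.9 kcal/mol above the minimum at the reactant end of the path; C3-N1 is 1.61 Å long (bond order 0.87).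

Does anything interrupt the way between the two ends? On the shape of the path: the blind forecast that the path would run in one stage holds: the path has a single stage.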